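Question: how does ammonia add across the vinyl azide in `C[C:7]([N:10]=[N+:5]=[N-:4])=[CH2:8].[NH3:3]>>C[C:7](=[N:10]/[N:5]=[N:4]\[NH2:3])[CH3:8]`, which bond changes set the pace, and what does the step cost?

Start with the drawn structures. To name the two molecules, partner A is `[CH2:8]=[C:7](C)[N:10]=[N+:5]=[N-:4]`, which bears N4, N5, C7, C8 and N10, and partner B is `[NH3:3]`, which bears H3 and N3. In partner A the azide chain runs from N10 through the formally positive N5 to the formally negative terminal N4. N10 sits on C7, and C7 also carries a methyl group and the double bond to the methylene end C8. Partner B offers N3 with its lone pair and three hydrogens, H3 among them.

The product is a chain in which N3 is attached to N4 and the former H3 rests on C8. N3-N4 forms, C8-H3 forms, and N3-H3 breaks. C8-C7 and N5-N10 drop to single bonds and C7-N10 rises to a double bond. The reacting atoms close a ring of seven atoms at the transition state.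

What the drawing leaves open: do the nitrogen-nitrogen bond and the hydrogen shift advance side by side, or one at a time? How stretched is each bond at the saddle point? Which partner hands over electrons?

For the geometry, the optimised saddle point shows 1.56 Å for N3-N4 and 1.63 Å for C8-H3 and 1.15 Å for N3-H3 at the transition state. A definition is needed next: by bond order is meant the Wiberg bond order in the IAO basis, by charge the IAO charge, at B3LYP-D3(BJ)/def2-SVP. On that scale, N3-N4 stands at 70% of its change in bond order at the transition state, whereas C8-H3 stands at 26% of its change in bond order. The bond being given up is the remaining item: N3-H3 stands at 34% of its change in bond order. As for the sequence, along the path N3-N4 changes before C8-H3, and along the path N3-H3 and C8-H3 change together. On the shape of the route, the path runs in one stage.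

Which way do electrons move? In the calculation, partner B has given up 0.49 e of charge at the transition state. On the attacking nitrogen itself the computed charges are -0.70 e on N3 at the reactant end of the path and -0.33 e on N3 at the transition state.

Now the energies, with the convention fixed beforehand: unless something else is named, an energy here is an electronic energy at ωB97M-V/def2-TZVP on geometries from B3LYP-D3(BJ)/def2-SVP in the gas phase, and a barrier is counted from the complex of the two partners. The climb to the saddle point comes out as a 47.9 kcal/mol barrier in electronic energy above the complex of the two partners at ωB97M-V/def2-TZVP//B3LYP-D3(BJ)/def2-SVP in the gas phase. Where does the step end? The calculation gives a -0.4 kcal/mol reaction energy in electronic energy between the minima at the two ends of the path at ωB97M-V/def2-TZVP//B3LYP-D3(BJ)/def2-SVP in the gas phase.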